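How high is the barrier from this four-membered ring to each of the two open imines, and what can be compared between the two paths?

Good question, and the drawing comes before any energy. Take the reactant, `COC(=O)c1ccc([C@H]2CC(OC)=N2)cc1`: it is a four-membered ring of three carbons and one nitrogen. With its reacting atoms labelled, it is `COC(=O)c1ccc([C@H:2]2[CH2:8][C:3](OC)=[N:4]2)cc1`. C2 carries a hydrogen and a benzene ring, and that benzene ring holds a methyl ester group at the opposite position. C2 is bonded to N4 on one side and to C8 on the other. C8 is a plain methylene group in the ring. C3 carries the methoxy group and stands between C8 and N4, with a drawn double bond to N4.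

Now hold that against the open form. C8-C2 breaks, and the ring is gone. C8-C3 rises to a double bond, N4-C2 rises to a double bond, and C3-N4 drops to a single bond. The methoxy group stays on C3, the benzene ring stays on C2, and the chain that remains runs C8, C3, N4, C2.

Where is the fork, then? Both paths change the very same four bonds, and you tell them apart by name. One path is `COC(=O)c1ccc([C@H:2]2[CH2:8][C:3](OC)=[N:4]2)cc1>>COC(=O)c1ccc(/[CH:2]=[N:4]/[C:3](OC)=[CH2:8])cc1`, ending in the E-imine, `C=C(/N=C/c1ccc(C(=O)OC)cc1)OC`. The other is `COC(=O)c1ccc([C@H:2]2[CH2:8][C:3](OC)=[N:4]2)cc1>>COC(=O)c1ccc(/[CH:2]=[N:4]\[C:3](OC)=[CH2:8])cc1`, ending in the Z-imine, `[CH2:8]=[C:3](/[N:4]=[CH:2]\c1ccc(C(=O)OC)cc1)OC`. The two products differ in the arrangement about the N4-C2 double bond.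

That leaves you with four open questions. How far has each transition state travelled along its path? What do the breaking bond and the charges look like there? How high is each barrier? And how does each open imine stand against the ring?

Start with the transition states, and with how the bonds and atoms are measured: charges are IAO charges and bond orders are Wiberg bond orders in the IAO basis, at B3LYP-D3(BJ)/def2-SVP. Along the reaction coordinate, the transition state is central in both paths. Now take C8-C2, the breaking bond, and the charge on C8, on both paths. The two paths are about the same in the share of its change in bond order that C8-C2 has made and the charge on C8, all at the transition state. Next comes C2, the carbon with the benzene ring. The optimised structures have C2 with a charge of 0.05 e at the E-imine transition state and C2 with a charge of 0.07 e at the Z-imine transition state.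

Now for the heights, and here is the convention: barriers are counted from the reactant at its lowest located minimum; unless something else is named they are given in electronic energy, in the gas phase, at ωB97M-V/def2-TZVP//B3LYP-D3(BJ)/def2-SVP. Setting the two transition states side by side, going from the Z-imine path to the E-imine path lowers the barrier in electronic energy above the reactant at its lowest located minimum at ωB97M-V/def2-TZVP//B3LYP-D3(BJ)/def2-SVP in the gas phase by 7.9 kcal/mol, from 42.3 kcal/mol to 34.4 kcal/mol. As for the verdict on the two barriers, the E-imine path is favoured over the Z-imine path, of the paths computed.

What about the open imines themselves, measured against the ring? The reaction energy in electronic energy between the separate, relaxed molecules of the two sides at ωB97M-V/def2-TZVP//B3LYP-D3(BJ)/def2-SVP in the gas phase on the Z-imine path, 8.9 kcal/mol, is higher than that on the E-imine path, 1.7 kcal/mol.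

One last comparison lets you judge the gap for yourself, with the energies taken from the geometry optimisation: the barrier in electronic energy above the reactant at its lowest located minimum at B3LYP-D3(BJ)/def2-SVP in the gas phase on the Z-imine path, 36.2 kcal/mol, is higher than that on the E-imine path, 29.0 kcal/mol.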